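`CC[N+:2](=[CH2:8])[O-:5].C[C:9](C)=[N:6]C(F)(F)F`

The ring in which the bonds change holds five atoms, N2, C8, C9, N6 and O5, and they come from the two partners of the reaction `CC[N+:2](=[CH2:8])[O-:5].C[C:9](C)=[N:6]C(F)(F)F>>CC[N:2]1[CH2:8][C:9](C)(C)[N:6](C(F)(F)F)[O:5]1`. As drawn, from left to right, this step is a 1,3-dipolar cycloaddition of a nitrone to an imine. This way round is one of two ways in which these two partners could add; calculation alone does not settle which way such partners take in an experiment. The nitrone `[CH2:8]=[N+:2]([O-:5])CC` brings three of the ring atoms: C8, a methylene end, is double-bonded to N2, and N2 is single-bonded to O5. Formal charges stand on this unit, positive on N2 and negative on O5, and an ethyl group sits on N2. The imine `C[C:9](C)=[N:6]C(F)(F)F` brings the other two ring atoms, C9 and N6, joined by a double bond. Two methyl groups sit on C9, and a trifluoromethyl group sits on N6. The product `CC[N:2]1[CH2:8][C:9](C)(C)[N:6](C(F)(F)F)[O:5]1` is one neutral molecule built around a five-membered ring. Two bonds form: C8-C9 joins the methylene carbon to the imine carbon, and O5-N6 joins the nitrone oxygen to the imine nitrogen. Neither partner loses a bond outright in the drawing. C8-N2 drops to a single bond, and C9-N6 drops to a single bond. On the product side, neither N2 nor O5 carries a formal charge. Throughout this class two molecules become one; a reaction energy here is the product side's energy less the reactant side's, taken between the separate, relaxed molecules of the two sides; everything here is at B3LYP-D3(BJ)/def2-SVP in the gas phase, the geometries and harmonic frequencies too; free energies are for ideal gases at 298.15 K, each species at 1 atm. This step has an electronic reaction energy of 7.5 kcal/mol; in free energy it stands at 25.9 kcal/mol: a correction of +18.4 kcal/mol. By itself the entropy term is +16.1 kcal/mol: of two molecules' translation and rotation only one molecule's is left in the product; zero-point energy and thermal enthalpy make up the other +2.3 kcal/mol of the correction. For the 22,021 computed steps of whatever class in which two molecules become one, the largest with 28 non-hydrogen atoms, the middle one of the corrections is +18.1 kcal/mol; four in five stay between +16.1 kcal/mol and +19.7 kcal/mol; where no class is known, add 18.1 kcal/mol to the electronic reaction energy and keep a margin of 2.0 kcal/mol. That count is mostly of cycloadditions, though, and a whole class of any kind can lie outside its margin, often at about 15 kcal/mol. For the 73 steps counted in this class alone the correction has a median of +17.6 kcal/mol and spans +17.0 kcal/mol to +18.6 kcal/mol in four cases of five; this step lies inside that range. On a further step of the class the estimate of the reaction energy in free energy is its electronic reaction energy plus 17.6 kcal/mol, give or take 1.0 kcal/mol, as far as that range reaches from the median; neither margin says how accurate a reaction energy is at this level: each measures the spread of the correction. This step by the coarser rule: 25.6 kcal/mol, against 25.9 kcal/mol from the calculation, a gap of 0.3 kcal/mol, inside that rule's margin of 2.0 kcal/mol. By the class's median, 7.5 kcal/mol plus 17.6 kcal/mol, the estimate for this step is 25.1 kcal/mol: a gap of 0.8 kcal/mol to the computed 25.9 kcal/mol, inside the class's margin of 1.0 kcal/mol; of the two the rule by the count of molecules lands nearer.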